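`C[C@:7]1(c2ccc(F)cc2)[CH2:2][CH:9]=[N:1]1>>C/[C:7](c1ccc(F)cc1)=[N:1]\[CH:9]=[CH2:2]`

`CC(=O)O[C@:7]1(C)[CH2:2][CH:9]=[N:1]1>>CC(=O)O/[C:7](C)=[N:1]/[CH:9]=[CH2:2]`

As drawn, from left to right, either reaction is a four-electron ring opening of a 1-azetine.

Common to both reactions is a ring of four atoms, N1, C9, C2 and C7, with a methyl group on C7. Within the ring, N1 and C9 share the double bond, C9 bears one hydrogen, C2 is a methylene carbon, and C7 is a saturated carbon joined to both N1 and C2. In both reactions, C2-C7 breaks and no new bond forms between separate atoms. As drawn, C2-C9 rises to a double bond, N1-C7 rises to a double bond, and C9-N1 drops to a single bond. The one changed group sits on C7, an atom of the bond that breaks. In the 4-fluorophenyl member, C7 carries a benzene ring, attached through carbon, with fluorine at the para position. In the acetoxy member, C7 carries an acetoxy group, attached through its oxygen atom. Each product is an open chain in which N1 bears a vinyl group made of C9 and C2 and is double-bonded to C7. In the product of the 4-fluorophenyl member, C7 holds the methyl and 4-fluorophenyl groups; in that of the acetoxy member, it holds the methyl and acetoxy groups.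

No structure is optimised anew in the solvent model: the geometries are the gas-phase ones; the kind of energy and the level stay the same throughout: electronic energy, at B3LYP-D3(BJ)/def2-SVP; a barrier means, for both members, the height above the reactant at its lowest located minimum; a gap is called only where it is larger than 1.0 kcal/mol. The 4-fluorophenyl member comes to a barrier of 30.1 kcal/mol in the gas phase, the acetoxy member to one of 28.8 kcal/mol: the two lie 1.3 kcal/mol apart, and the acetoxy member has the lower barrier. In a conductor-like polarizable continuum model of toluene one finds a barrier of 30.3 kcal/mol for the 4-fluorophenyl member and of 29.5 kcal/mol for the acetoxy member; at 0.8 kcal/mol apart the two are too close to call. Set against the gas phase, the conductor-like model of toluene moves the 4-fluorophenyl member's barrier by +0.2 kcal/mol and the acetoxy member's by +0.7 kcal/mol; taken as the acetoxy member's barrier less the 4-fluorophenyl member's, the gap is -1.3 kcal/mol in the gas phase and -0.8 kcal/mol in the conductor-like model of toluene, a move of 0.5 kcal/mol. For the 399 pairs counted in this class, which 336 reactions make up, 0.2 kcal/mol is the median size of a barrier's move and 0.2 kcal/mol that of a gap's; eight of ten gaps move by 0.5 kcal/mol or less; of the 266 pairs whose gap is called in the gas phase, the order in the conductor-like model of toluene is the same in 256, the reverse in none and too close to call in 10; this pair is among those counted. As for a further pair of this class, the estimate of the gap in the conductor-like model of toluene is the gap in the gas phase, to within 0.5 kcal/mol in eight cases of ten; a barrier by itself moves by 0.2 kcal/mol in the median, no further than a gap (0.2 kcal/mol); these numbers are on the change of medium alone, not on how true the continuum model is. With 0.5 kcal/mol, the move of this pair's gap lies within the allowance of 0.5 kcal/mol; the pair's order, called in the gas phase, comes too close to call in the conductor-like model of toluene.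

How often such an estimate holds was counted on some computed cases of the class; for further cases it may hold less often.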